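Look at what sits on the reacting atoms. In the diazo compound `CC[C:6](C)=[N+:5]=[N-:9]`, C6 carries a methyl and an ethyl group and is tied to N5, with N9 at the open end. In the vinyl selenide `C[Se][CH:2]=[CH2:4]`, C2 bears the methylselanyl group and C4 is a plain methylene end. C6-C4 forms and N9-C2 forms, which closes the ring of `CC[C@@:6]1(C)[N:5]=[N:9][C@H:2]([Se]C)[CH2:4]1`; the reacting atoms make a ring of five at the transition state.

The forecaster reasoned that both partners are rich in electrons, so that their orbitals should pair poorly. It thought that the two alkyl groups on C6 would add to the cost, and that selenium might give some of it back. For the reaction energy the forecaster argued that trading two pi bonds for two sigma bonds should release a good deal of energy, and it expected the substituents and the new ring to trim that release.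

Now to energies: the level is ωB97M-V/def2-TZVP//B3LYP-D3(BJ)/def2-SVP in the gas phase and the energies are given in electronic energy, unless something else is named; a barrier is counted from the separated molecules. For the saddle point the calculation gives a barrier in electronic energy above the separated molecules at ωB97M-V/def2-TZVP//B3LYP-D3(BJ)/def2-SVP in the gas phase that comes to 11.5 kcal/mol. The blind forecast of 19.0 kcal/mol for the barrier in electronic energy above the separated molecules at ωB97M-V/def2-TZVP//B3LYP-D3(BJ)/def2-SVP in the gas phase came out 7.5 kcal/mol too high. Across the whole step it finds a reaction energy in electronic energy between the separate, relaxed molecules of the two sides at ωB97M-V/def2-TZVP//B3LYP-D3(BJ)/def2-SVP in the gas phase that comes to -43.4 kcal/mol. On that side, the blind forecast of -31.0 kcal/mol for the reaction energy in electronic energy between the separate, relaxed molecules of the two sides at ωB97M-V/def2-TZVP//B3LYP-D3(BJ)/def2-SVP in the gas phase came out 12.4 kcal/mol too high.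

The same saddle point can be quoted in other kinds of energy. As a start, going from electronic energy to electronic energy with zero-point energy at B3LYP-D3(BJ)/def2-SVP in the gas phase raises the barrier, counted from the separated molecules, by 1.3 kcal/mol. Next, going from electronic energy to enthalpy at B3LYP-D3(BJ)/def2-SVP in the gas phase moves the barrier, counted from the separated molecules, by 0.7 kcal/mol, which counts as about the same. The free energy is another matter: going from electronic energy to free energy (harmonic, 1 atm) at B3LYP-D3(BJ)/def2-SVP in the gas phase raises the barrier, counted from the separated molecules, by 14.1 kcal/mol. With the low modes treated differently, going from electronic energy to free energy (low modes after Grimme, 1 atm) at B3LYP-D3(BJ)/def2-SVP in the gas phase raises the barrier, counted from the separated molecules, by 14.9 kcal/mol. The standard state of a free energy for dissolved species is a fixed concentration of one mole per litre for every species, in place of a fixed gas pressure. With that standard state the computed value is a barrier in free energy (harmonic, 1 M) above the separated molecules at ωB97M-V/def2-TZVP//B3LYP-D3(BJ)/def2-SVP in the gas phase that comes to 23.7 kcal/mol.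

Then there is the question of where the count starts. The two partners form a complex on their way in, and from there the climb is a barrier in electronic energy above the complex of the two partners at ωB97M-V/def2-TZVP//B3LYP-D3(BJ)/def2-SVP in the gas phase that comes to 15.1 kcal/mol. At the level of the geometry, counted from the complex of the two partners the barrier in electronic energy at B3LYP-D3(BJ)/def2-SVP in the gas phase is 5.3 kcal/mol higher than counted from the separated molecules. The depth of the complex is no sharp number here: in a double-zeta basis close partners borrow each other's basis functions, and that lowers both the complex and the transition state by a few kcal/mol against the separated molecules.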